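`O=[C:1]=[CH:3]Br.FC(F)[CH:2]=[O:9]`

What does exchanging the group on C2 do to the barrier and to the transition state of the ring closure `O=[C:1]=[CH:3]Br.FC(F)[CH:2]=[O:9]>>O=[C:1]1[C@H:3](Br)[C@@H:2](C(F)F)[O:9]1`?

The single change is the group on C2: difluoromethyl in the aldehyde `[O:9]=[CH:2]C(F)F`, 3-cyanophenyl in the aldehyde `N#Cc1cccc([CH:2]=[O:9])c1`. The partner in both members is `O=[C:1]=[CH:3]Br`. C2 is the aldehyde carbon. The group therefore stands directly on an atom that gains a bond: C3-C2 forms there, and C2-O9 drops to a single bond. At the other end of the reacting atoms, C1-O9 forms and C3-C1 drops to a single bond. The drawn product, `O=C1O[C@H](C(F)F)[C@H]1Br` or `N#Cc1cccc([C@H]2OC(=O)[C@@H]2Br)c1`, has a four-membered ring.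

Two things are open. What happens to the barrier when the group is exchanged? And what does each transition state look like, bond by bond?

For the energies in this answer, energies are given in electronic energy at ωB97M-V/def2-TZVP//B3LYP-D3(BJ)/def2-SVP in the gas phase, unless something else is named, and a barrier is counted from the separated molecules. In the calculation, going from the difluoromethyl member to the 3-cyanophenyl member raises the barrier in electronic energy above the separated molecules at ωB97M-V/def2-TZVP//B3LYP-D3(BJ)/def2-SVP in the gas phase by 1.3 kcal/mol, from 17.3 kcal/mol to 18.6 kcal/mol. A second pair of barriers stands beside it: the barrier in electronic energy above the separated molecules at B3LYP-D3(BJ)/def2-SVP in the gas phase for the difluoromethyl member, 13.2 kcal/mol, is higher than that for the 3-cyanophenyl member, 11.9 kcal/mol.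

Now the two transition states, one bond at a time. By bond order is meant the Wiberg bond order in the IAO basis, at B3LYP-D3(BJ)/def2-SVP. The exchanged group sits on C2, and the bond to ask about next is C3-C2, the new bond at that atom. For this bond, the share of its change in bond order that C3-C2 has made at the transition state of the difluoromethyl member, 35%, is larger than that at the transition state of the 3-cyanophenyl member, 23%. O9 is the other atom of the aldehyde group, and the new bond it makes to C1 closes the ring. For C1-O9, the share of its change in bond order that C1-O9 has made at the transition state of the 3-cyanophenyl member, 54%, is larger than that at the transition state of the difluoromethyl member, 27%. Within the 3-cyanophenyl member, the two new bonds can be set against each other: at the transition state of the 3-cyanophenyl member, C1-O9 is further along than C3-C2.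

What of the two new bonds as a pair? The mean share of their change in bond order that the two forming bonds have made at the transition state of the 3-cyanophenyl member, 38%, is larger than that at the transition state of the difluoromethyl member, 31%. How evenly do they change? The computed structures give this answer: the synchronicity at the transition state of the difluoromethyl member, 0.86, is larger than that at the transition state of the 3-cyanophenyl member, 0.59. And where on the path does each saddle point stand? The transition state is early in both members. The closed ring ends the step, and in the calculation the reaction energy in electronic energy between the separate, relaxed molecules of the two sides at ωB97M-V/def2-TZVP//B3LYP-D3(BJ)/def2-SVP in the gas phase for the difluoromethyl member, -40.2 kcal/mol, is lower than that for the 3-cyanophenyl member, -33.3 kcal/mol.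

Does the share of C1-O9 go along with the barrier in this pair?

In this pair the lower barrier in electronic energy above the separated molecules at ωB97M-V/def2-TZVP//B3LYP-D3(BJ)/def2-SVP in the gas phase goes with the smaller share of its change in bond order that C1-O9 has made at the transition state.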